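I start with what is drawn. The reactant is `CC(C)(C)OC(=O)[C@@:4]1(C)[CH2:9][C:7](=O)[O:3]1`. It holds a four-membered ring built from O3, C4, C9 and C7. C4 carries a methyl group and a tert-butyl ester group, and it is bonded to the ring oxygen O3. C9 is a methylene carbon between C4 and C7. C7 is a carbonyl carbon bonded to O3.

The products are `CC(C)(C)OC(=O)[C:4](C)=[O:3]` and `O=[C:7]=[CH2:9]`. So the ring must come apart. C9-C4 breaks. O3-C7 breaks. C4-O3 rises to a double bond and gives the ketone. C9-C7 rises to a double bond and gives the ketene. In the transition state, the ester carbonyl group is turned s-trans to the forming C4-O3 double bond.

What would one say from the structures alone? A forecaster reasoned that the fragmentation should mirror the lopsided addition of a ketene to a carbonyl group. It reasoned that stretching C9-C4 would push electron density toward C9, where the neighbouring carbonyl group could spread it. The forecaster thought that O3 could support C4 with a lone pair meanwhile. It reasoned that opening O3-C7 at the start would leave C7 with no comparable support. The forecaster therefore expected C9-C4 to change before O3-C7. It still expected a single continuous stage. The forecaster argued that the step should be costly because two sigma bonds would have to go with pi stabilisation arriving only afterwards, and it committed to a barrier on those grounds. It expected a central transition state.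

Now I walk the path. I need conventions. For the energies: energies are given in electronic energy at B3LYP-D3(BJ)/def2-SVP in the gas phase, unless something else is named, and a barrier is counted from the minimum at the reactant end of the path. For the bonds: bond orders are Wiberg bond orders in the IAO basis and charges are IAO charges.

I look at the two ring bonds near the start of the stretch. 27% into the stretch of the path in which the bonds change, the electronic energy at B3LYP-D3(BJ)/def2-SVP in the gas phase stands at 35.1 kcal/mol above the minimum at the reactant end of the path; C9-C4 is 1.94 Å long (bond order 0.77), O3-C7 is 1.44 Å long (0.88).

Where is the top? The transition state comes at 61% of the stretch of the path in which the bonds change. I commit to that and take up the position. The blind forecast that the transition state would be central does not hold: judged by how far the bond changes have come, the transition state is late.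

How high is it? The climb along this path ends in a barrier in electronic energy above the minimum at the reactant end of the path at B3LYP-D3(BJ)/def2-SVP in the gas phase that comes to 53.1 kcal/mol. A single-point energy on the same geometry yields a barrier in electronic energy above the minimum at the reactant end of the path at ωB97M-V/def2-TZVP//B3LYP-D3(BJ)/def2-SVP in the gas phase that comes to 58.1 kcal/mol. Against the height, the blind forecast of 45.0 kcal/mol for the barrier in electronic energy above the minimum at the reactant end of the path at B3LYP-D3(BJ)/def2-SVP in the gas phase came out 8.1 kcal/mol too low.

Next I ask where each ring bond passes its midpoint. In the calculation, C9-C4 is half changed at 50% of the stretch of the path in which the bonds change, and O3-C7 is half changed at 58% of that stretch. Now the sequence. The blind forecast that C9-C4 would change before O3-C7 along the path has the numbers leaning in its favour: they put C9-C4 ahead, though not by enough on every measure for a firm call.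

One stage or two? The forecast that the path would run in one stage holds: along the path the bonds change in one stage.

I finish at the product end and look at the same two contacts between the separating fragments. 96% into the stretch of the path in which the bonds change, the electronic energy at B3LYP-D3(BJ)/def2-SVP in the gas phase stands at 39.7 kcal/mol above the minimum at the reactant end of the path; C9-C4 is 2.61 Å long (bond order 0.05), O3-C7 is 2.19 Å long (0.08).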